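Pair to keep straight: the methyl member, `CO[B:5](OC)[CH2:6][C:9]#[C:8]C.C[CH:4]=[O:2]>>CO[B:5](OC)[O:2][C@H:4](C)[C:8](C)=[C:9]=[CH2:6]`, and the trifluoromethyl member, `CO[B:5](OC)[CH2:6][C:9]#[C:8]C(F)(F)F.C[CH:4]=[O:2]>>CO[B:5](OC)[O:2][C@@H:4](C)[C:8](C(F)(F)F)=[C:9]=[CH2:6]`.

The pair shown is made of two reactions of a single class: each time, from left to right as drawn, a propargylboration of an aldehyde, in which the far end of the triple bond takes the carbonyl carbon over a ring of six.

Same in both members: the aldehyde `C[CH:4]=[O:2]` on the left-hand side, with its C4=O2 carbonyl, and the same three drawn bond changes. The aldehyde's partner on the left-hand side is `CO[B:5](OC)[CH2:6][C:9]#[C:8]C` in the methyl member and `CO[B:5](OC)[CH2:6][C:9]#[C:8]C(F)(F)F` in the trifluoromethyl member. In each, boron B5 carries two methoxy groups and the methylene carbon C6, and C6 is bonded to C9, one end of the triple bond C8-C9.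

The right-hand side is a single molecule: `CO[B:5](OC)[O:2][C@H:4](C)[C:8](C)=[C:9]=[CH2:6]` in the methyl member, `CO[B:5](OC)[O:2][C@@H:4](C)[C:8](C(F)(F)F)=[C:9]=[CH2:6]` in the trifluoromethyl member. Two bonds are new there: C8-C4 forms, joining the former carbonyl carbon to the far end of the triple bond, and B5-O2 forms, joining boron to the former carbonyl oxygen. One bond is gone: C6-B5 breaks. C9-C6 rises to a double bond and O2-C4 drops to a single bond. C8-C9, triple on the left-hand side, is double on the right-hand side, giving the allene C6=C9=C8 with a terminal methylene at C6.

One group separates the two members, the group on C8: a methyl group in the methyl member, a trifluoromethyl group in the trifluoromethyl member. On both sides it sits directly on C8, an atom whose bonds change. On the left-hand side that places it next to C9; on the right-hand side it is next to both C9 and C4.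

Either member's reaction energy is a difference between the separate, relaxed molecules of the two sides: right-hand side less left-hand side; the four reaction energies are electronic energies, computed at B3LYP-D3(BJ)/def2-SVP; the same structures, those optimised in the gas phase, are used in both media; two reaction energies within 1.0 kcal/mol of each other are too close to call; otherwise the more negative one is named as the lower.

In the gas phase the methyl member shows a reaction energy of -44.5 kcal/mol, the trifluoromethyl member one of -50.3 kcal/mol: a difference of 5.8 kcal/mol, and the trifluoromethyl member lies lower.

In a conductor-like polarizable continuum model of toluene, -42.4 kcal/mol is computed as the reaction energy of the methyl member, -48.4 kcal/mol as that of the trifluoromethyl member, so that the trifluoromethyl member lies 6.0 kcal/mol lower.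

Run the trifluoromethyl member's reaction forwards and the methyl member's backwards, on paper: the energy of that exchange is the trifluoromethyl member's reaction energy less the methyl member's.

As the medium changes, the methyl member's reaction energy shifts by +2.1 kcal/mol, the trifluoromethyl member's by +1.9 kcal/mol; the difference between the two changes by 0.2 kcal/mol, from -5.8 kcal/mol to -6.0 kcal/mol.

In this class, where 37 pairs of 41 reactions are counted, the median shift of a reaction energy is 1.9 kcal/mol in size, the median change of a difference 0.2 kcal/mol; eight in ten differences change by 0.4 kcal/mol or less; ranking is possible in the gas phase for 26 pairs: in the conductor-like model of toluene the ranking comes out the same in 26, opposite in none, too close to call in none; this pair is one of the pairs counted for the class.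

For a pair of the class that was not counted, carry the difference in the gas phase over unchanged; eight times out of ten the difference in the conductor-like model of toluene lies within 0.4 kcal/mol of that; the lower member stays the lower in 26 of 26 pairs that can be ranked; a difference changes by 0.2 kcal/mol in the median, a reaction energy on its own shifts by 1.9 kcal/mol: at least twice as much; the accuracy of the continuum model is not what these counts test.

In this pair the difference changes by 0.2 kcal/mol, within the rule's 0.4 kcal/mol; and the trifluoromethyl member keeps the lower reaction energy from the gas phase to the conductor-like model of toluene.

How often such an estimate holds was counted on some computed cases of the class; for further cases it may hold less often.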